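For the step `c1(C(F)(F)F)ccc([c:3]c1OC[CH:9]=[CH2:8])CN(c1ccc(cc1)C#N)n1cnnc1>>c1nncn1N(Cc1[c:3]2[CH2:8][CH:9]COc2c(cc1)C(F)(F)F)c1ccc(cc1)C#N`, what are the length of the forming bond at the transition state, the barrier and the reaction energy?

C3 is the radical carbon of the benzene ring. One ring neighbour of C3 carries the allyloxy oxygen, and the other carries a methylene group bound to nitrogen. The trifluoromethyl group sits one ring carbon beyond the oxygen-bearing carbon. C8 is the terminal carbon of the allyl double bond, and C9 is its inner carbon. C8-C3 forms, C8-C9 turns into a single bond, and the product carries its unpaired electron on C9. In kind, the step is a closure of a six-membered ring by an aryl radical on an allyl group.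

From these structures one would expect a very reactive radical and a strongly exothermic addition. The forecaster reasoned that the transition state should be early, with a long forming bond. It thought that the three-atom tether would make the approach of C8 awkward and would add to the barrier. It assumed that freezing the allyl rotors would add an entropy cost to the free energy.

Now the geometry. The allyl double bond has C8-C9 at 1.32 Å at the start of the path. The forming bond comes out with C8-C3 at 2.32 Å at the saddle, beside C8-C9 of length 1.35 Å in the transition structure. The guess of 2.32 Å for C8-C3 was right to the printed digit.

Next, the height of the barrier. Gas-phase free energy (Grimme's treatment of low modes, 1 atm and 298 K) is meant, measured from the minimum on the reactant side. The geometries and energies were computed with the neural network potential OrbMol v2. The calculation yields a 5.7 kcal/mol barrier. The blind guess of 9.5 kcal/mol for the barrier lay 3.8 kcal/mol too high. The barrier rests on one initial conformer.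

The new ring has a C8-C3 distance of 1.51 Å at the path's end and C8-C9 measuring 1.49 Å at the path's product end. The step has a reaction energy of -35.4 kcal/mol, between the path's two minima. The potential approximates ωB97M-V in def2-TZVPD.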